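The forecaster could see the two drawn structures, the bonds that change, and nothing that a computer had produced: no geometry of the saddle point, no energy. The reactant is `C[c:1]1[cH:3][n:2]([CH3:5])[cH:6][n:4]1`, a five-membered ring with two nitrogen atoms, a methyl group on N2 and another methyl group on C1. The product is `[CH2-:5][N+:2]1=[CH:3][C:1](C)=[N:4][CH2:6]1`, drawn with a positive formal charge on N2 and a negative one on the exocyclic carbon C5.

What has to happen can be read from the labels in `C[c:1]1[n:4][cH:6][n:2]([CH3:5])[cH:3]1>>C[C:1]1=[N:4][CH2:6][N+:2]([CH2-:5])=[CH:3]1`. H5 starts on the methyl carbon C5, and the C5-H5 bond breaks. H5 ends on C6, the ring carbon between N2 and N4, where the C6-H5 bond forms. C5 and C6 are both bonded to N2, so H5 passes across one atom, and C5, N2, C6 and H5 make up a four-membered ring on the way. C6 carries two hydrogen atoms in the product.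

How high should the barrier be? The forecaster reasoned that the methyl group on N2 has nothing next to it that would help a hydrogen to leave. It thought that the product would give up the stabilisation of the cyclic conjugated ring, and that its separated charges would find no support without a solvent. A product placed high above the reactant was expected to push up the barrier of a four-centre hydrogen shift, which the forecaster judged to be costly in any case. The methyl group on C1 was thought to count for little in this.

Where should the saddle point lie? The forecaster inferred that a step so costly in energy would have a product-like transition state. H5 was expected to have left C5 for the greater part, so the breaking bond would be stretched more than the forming bond is still elongated.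

Now the geometry. In the reactant the calculation has C5-H5 measuring 1.10 Å at the reactant end of the path. At the saddle point the optimised structure shows C5-H5 measuring 1.67 Å at the transition state. For this breaking bond, the forecast of 1.45 Å for C5-H5 came out 0.22 Å too short.

The other side of the transfer is the new bond to the ring carbon, with C6-H5 measuring 1.35 Å; it ends as C6-H5 measuring 1.10 Å at the product end of the path. The blind forecast of 1.33 Å for C6-H5 at the transition state came out 0.02 Å too short, which counts as a hit.

How far have the two bonds come, in terms of electrons? A word on the bookkeeping: the charges are IAO charges and the bond orders are of Wiberg's kind, in the IAO basis. By this count, C5-H5 has covered 61% of the way to its product bond order at the transition state, and C6-H5 has covered 57% of the way to its product bond order. The calculation adds that C5-H5 and C6-H5 are about equally far along at the transition state, and that on average the two forming and breaking bonds stand at 59% of their change in bond order at the transition state. On the place of the saddle point along the path, the blind forecast that the transition state would be late does not hold: the transition state is central.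

What remains is the energy. The convention comes before the value: barriers are counted from the minimum at the reactant end of the path; unless something else is named they are given in electronic energy, in the gas phase, at B3LYP-D3(BJ)/def2-SVP. The product end lies at a 41.3 kcal/mol reaction energy in electronic energy between the minima at the two ends of the path at B3LYP-D3(BJ)/def2-SVP in the gas phase. The shift of H5 from C5 to C6 has to pass over a 96.3 kcal/mol barrier in electronic energy above the minimum at the reactant end of the path at B3LYP-D3(BJ)/def2-SVP in the gas phase. Set against this value, the blind forecast of 82.0 kcal/mol for the barrier in electronic energy above the minimum at the reactant end of the path at B3LYP-D3(BJ)/def2-SVP in the gas phase came out 14.3 kcal/mol too low.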